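`CC(=O)[N-:6][N+:9](C)=[CH2:5].CS(=O)(=O)/[CH:2]=[CH:3]/C>>CC(=O)[N:6]1[N:9](C)[CH2:5][C@H:3](C)[C@H:2]1S(C)(=O)=O`

`CC(=O)[N-:6][N+:9](C)=[CH2:5].C/[CH:3]=[CH:2]/[N+](=O)[O-]>>CC(=O)[N:6]1[N:9](C)[CH2:5][C@H:3](C)[C@H:2]1[N+](=O)[O-]`

As drawn, from left to right, either reaction is a 1,3-dipolar cycloaddition of an azomethine imine to an alkene.

What stays the same in both: the dipole. It's an azomethine imine, three atoms in a row. C5 is a methylene end, double-bonded to N9; N9 is positive and carries a methyl group; N6 is negative and carries an acetyl group. The alkene also shares one end: C3 carries a methyl group and is double-bonded to C2, with the substituents drawn trans. Two bonds form, the same ones in the methylsulfonyl member and the nitro member: C5-C3 and N6-C2. Nothing breaks as drawn. C5-N9 drops to a single bond, and C3-C2 drops to a single bond. The one change is the group on C2: a methylsulfonyl group, attached through sulfur, in the methylsulfonyl member, and a nitro group, attached through nitrogen, in the nitro member. So the varied group sits directly on a reacting atom, one that picks up a new bond, and next to C3. Each product is a saturated five-membered ring. Its ring atoms, in order, are N6, N9, C5, C3 and C2. The acetyl group stays on N6, the methyl groups on N9 and C3, and C2 and C3 are stereocentres.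

No structure is optimised anew for either level: the geometries are those of B3LYP-D3(BJ)/def2-SVP; which barrier is the lower is said only for gaps over 1.0 kcal/mol; for either member a barrier is the height above the separated molecules; electronic energy and the gas phase apply to every barrier here.

At M06-2X/def2-TZVP the barrier is 11.1 kcal/mol for the methylsulfonyl member and 8.6 kcal/mol for the nitro member: the two lie 2.5 kcal/mol apart, and the nitro member has the lower barrier.

At ωB97M-V/def2-TZVP one finds a barrier of 10.5 kcal/mol for the methylsulfonyl member and of 8.9 kcal/mol for the nitro member; the gap is 1.6 kcal/mol, and the lower barrier is the nitro member's.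

Set against M06-2X/def2-TZVP, ωB97M-V/def2-TZVP moves the methylsulfonyl member's barrier by -0.6 kcal/mol and the nitro member's by +0.3 kcal/mol; the nitro member's barrier less the methylsulfonyl member's makes a gap of -2.5 kcal/mol before the change and of -1.6 kcal/mol after, a move of 0.9 kcal/mol.

Taking the counted pairs of the class together, 242 pairs of 267 reactions, by size, the median move is 0.7 kcal/mol for a barrier and 0.2 kcal/mol for a gap, and eight gaps of ten move by 0.4 kcal/mol or less; where the gap is called at M06-2X/def2-TZVP, in 189 pairs, the order holds at ωB97M-V/def2-TZVP in 182, turns in none and is too close to call in 7; this pair is one of those counted.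

When a further pair of the class is taken up, the gap at ωB97M-V/def2-TZVP is estimated as the gap at M06-2X/def2-TZVP, plus or minus 0.4 kcal/mol in eight cases of ten; a barrier by itself moves by 0.7 kcal/mol in the median, at least twice as far as a gap (0.2 kcal/mol); the 0.4 kcal/mol comes from the spread of the gaps' moves and says nothing of the error of either level.

This pair's own move of the gap, 0.9 kcal/mol, lies beyond the 0.4 kcal/mol that covers eight cases of ten; the nitro member has the lower barrier at M06-2X/def2-TZVP and at ωB97M-V/def2-TZVP alike: the order holds.

How often such an estimate holds was counted on some computed cases of the class; for further cases it may hold less often.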